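Let us put the step on the board: `COC(=O)CC1(C)C[C:6](=[O+:4][O-:3])C1>>COC(=O)CC1(C)C[C:6]2(C1)[O:4][O:3]2`. The carbocycle in both structures is a four-membered ring. C6 is one of its atoms, and two ring methylene groups flank it. The remaining ring carbon bears a methyl group and a methylene group that carries the ester group. On the left, C6 is double-bonded to O4, which has a formal positive charge, and O4 is bonded to O3, which has a formal negative charge. On the right, C6-O3 forms and C6-O4 drops to a single bond. Both formal charges are gone. The product carries a second ring, a three-membered one of one carbon and two oxygens, and the two rings share a single atom.

The step drawn here, read from left to right, is a closure of a carbonyl oxide to a dioxirane.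

What do we write down when a colleague asks for the barrier of this closure? There is one saddle point, yet several correct numbers belong to it. How far does the number move when we change the kind of energy? Where does it go when the geometries stay put and the electronic method changes? And what does a continuum medium do to it?

We need a convention to start from. Here the level is ωB97M-V/def2-TZVP//B3LYP-D3(BJ)/def2-SVP in the gas phase, energies are told in electronic energy and a barrier is measured from the reactant at its lowest located minimum, save where something else is named. For this closure the calculation finds a 17.8 kcal/mol barrier at ωB97M-V/def2-TZVP//B3LYP-D3(BJ)/def2-SVP in the gas phase, in electronic energy, above the reactant at its lowest located minimum.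

Now we walk along the kinds of energy, one at a time. With zero-point energy we write a 16.5 kcal/mol barrier at ωB97M-V/def2-TZVP//B3LYP-D3(BJ)/def2-SVP in the gas phase, in electronic energy with zero-point energy, above the reactant at its lowest located minimum. Enthalpy brings us to a 16.4 kcal/mol barrier at ωB97M-V/def2-TZVP//B3LYP-D3(BJ)/def2-SVP in the gas phase, in enthalpy, above the reactant at its lowest located minimum.

The free energy of activation is the difference in Gibbs free energy between the transition state and the reactant, at a stated temperature and standard state.

Here the board carries a 16.7 kcal/mol barrier at ωB97M-V/def2-TZVP//B3LYP-D3(BJ)/def2-SVP in the gas phase, in free energy (harmonic, 1 atm), above the reactant at its lowest located minimum. Switching the standard state, we have a 16.7 kcal/mol barrier at ωB97M-V/def2-TZVP//B3LYP-D3(BJ)/def2-SVP in the gas phase, in free energy (harmonic, 1 M), above the reactant at its lowest located minimum. Grimme's treatment of the low modes puts up a 16.7 kcal/mol barrier at ωB97M-V/def2-TZVP//B3LYP-D3(BJ)/def2-SVP in the gas phase, in free energy (low modes after Grimme, 1 atm), above the reactant at its lowest located minimum. Its partner in the other standard state is a 16.7 kcal/mol barrier at ωB97M-V/def2-TZVP//B3LYP-D3(BJ)/def2-SVP in the gas phase, in free energy (low modes after Grimme, 1 M), above the reactant at its lowest located minimum.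

Next we keep the geometries and change the method. The barrier in electronic energy above the reactant at its lowest located minimum in the gas phase, always with the saddle point and the minima on both sides as optimised at B3LYP-D3(BJ)/def2-SVP, comes to 20.9 kcal/mol at B3LYP-D3(BJ)/def2-SVP, 20.8 kcal/mol at M06-2X/6-311+G(d,p), 20.1 kcal/mol at ωB97X-D/6-311+G(d,p), 19.9 kcal/mol at ωB97X-D/def2-TZVP and 17.8 kcal/mol at ωB97M-V/def2-TZVP.

Let us take these one by one against the level that produced the geometries. To begin with, from B3LYP-D3(BJ)/def2-SVP to M06-2X/6-311+G(d,p)//B3LYP-D3(BJ)/def2-SVP the barrier, counted from the reactant at its lowest located minimum, moves by 0.1 kcal/mol: the two values count as about the same; both barriers are in electronic energy in the gas phase. Next, from B3LYP-D3(BJ)/def2-SVP to ωB97X-D/6-311+G(d,p)//B3LYP-D3(BJ)/def2-SVP the barrier, counted from the reactant at its lowest located minimum, moves by 0.8 kcal/mol: the two values count as about the same; both barriers are in electronic energy in the gas phase. Then, from B3LYP-D3(BJ)/def2-SVP to ωB97X-D/def2-TZVP//B3LYP-D3(BJ)/def2-SVP the barrier, counted from the reactant at its lowest located minimum, moves by 1.0 kcal/mol: the two values count as about the same; both barriers are in electronic energy in the gas phase.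

The continuum media come last, again one at a time. To begin with, at B3LYP-D3(BJ)/def2-SVP, in electronic energy, a conductor-like polarizable continuum model of acetonitrile in place of the gas phase moves the barrier, counted from the reactant at its lowest located minimum, by 0.4 kcal/mol: the two values count as about the same. Next, at B3LYP-D3(BJ)/def2-SVP, in electronic energy, the SMD (solvation model based on density) continuum model of acetonitrile in place of the gas phase moves the barrier, counted from the reactant at its lowest located minimum, by 0.0 kcal/mol: the two values count as about the same. Then, at B3LYP-D3(BJ)/def2-SVP, in electronic energy, a conductor-like polarizable continuum model of toluene in place of the gas phase moves the barrier, counted from the reactant at its lowest located minimum, by 0.2 kcal/mol: the two values count as about the same. Finally, at B3LYP-D3(BJ)/def2-SVP, in electronic energy, the SMD (solvation model based on density) continuum model of toluene in place of the gas phase moves the barrier, counted from the reactant at its lowest located minimum, by 0.1 kcal/mol: the two values count as about the same.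

That leaves the far end of the path. The closure has a reaction energy of -19.6 kcal/mol at B3LYP-D3(BJ)/def2-SVP in the gas phase, in electronic energy, between the minima at the two ends of the path. The step shows a reaction energy of -24.6 kcal/mol at ωB97M-V/def2-TZVP//B3LYP-D3(BJ)/def2-SVP in the gas phase, in electronic energy, between the minima at the two ends of the path.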